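`Fc1c[cH:4][c:6](-[c:3]2[n:2]c(NCc3ccc4c(c3)CCO4)s[c:8]2[CH2:1]c2c(Cl)cccc2Cl)[c:5]([F:7])c1`

Start at the far end of the drawing, with the dihydrobenzofuran, a benzene ring fused to an oxygen-containing ring. A methylene on its benzene ring leads to an amine nitrogen, and that nitrogen is bonded to the thiazole carbon lying between N2 and the ring sulfur. From the sulfur the thiazole continues to C8, which carries a methylene holding H1 and a dichlorophenyl ring. C8 is bonded to C3, which completes the ring back to N2. C3 then reaches out to C6 of a difluorophenyl ring, and that link, C3-C6, is the moving part. The step is a rotation around the bond between two aromatic rings, by way of the flat form. Next to the axis, C8 bears a methylene carbon, N2 is bare, C5 bears a fluorine and C4 bears a hydrogen. The neural network potential OrbMol v2 provided coordinates and energies.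

The forecaster, given only the drawing and the motion, weighed conjugation across C3-C6, which favoured flatness, against contact at the ortho sites, which opposed it. On the N2 side it saw no real steric clash, as the nitrogen carried no substituent, and it charged only a little electrostatic repulsion between F7 and the nitrogen lone pair. It took H4 against the methylene on C8 as the main contact, and it reasoned that the thiazole splayed its outer bonds and widened the gap. It pictured the methylene adjusting, with the dichlorophenyl group held out of the thiazole plane and the methylene hydrogens straddling H4, while bond angles opened a little. It concluded that the flat form lost little against the gain in conjugation and that the barrier was modest. It placed the minimum at a moderate twist, somewhat more twisted than an unhindered aryl thiazole.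

The potential imitates ωB97M-V in def2-TZVPD. Which atoms pass each other during the turn? At the transition state C8 faces C4 and N2 faces C5. How far do the rings swing? The angle between the two ring planes reads 6° at the saddle, against about 90° before the turn and about 80° after the turn. For the twist at the start the guess stood at 43°, about 47° too narrow. Which contacts mark the edges of the passage? On the edge where C8 faces C4, the closest contact at the saddle point is H1···H4 at 2.23 Å. Where N2 passes C5, N2···F7 closes to 2.61 Å at the saddle. What happens at the axis itself? C3-C6 stays at 1.48 Å throughout. The angle C3-C6-C4 reads 122° at the saddle point, against 121° before the turn and 122° after the turn. The torsion C8-C3-C6-C5 measures 172° in the transition structure.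

How much energy does the turn cost? Gas-phase electronic energy is meant, measured from the first minimum. The computation yields a barrier of 11.0 kcal/mol. The path began from one starting conformer. For the barrier the guess was 3.5 kcal/mol, 7.5 kcal/mol too low. End minus start is 0.3 kcal/mol, too little to call one the lower. The passage with C8 facing C5 was not computed.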